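This case begins with what the forecaster could see: the structures of the two molecules, the bonds that change, the level, the medium and the question asked. It saw no number of the calculation, neither an energy nor a length. The step as drawn is `CCC[CH2:1][OH:6].C[C:8](CF)=[O:4]>>CCC[CH:1]=[O:6].C[C@@H:8](CF)[OH:4]`. As drawn, from left to right, this step is an uncatalysed transfer of two hydrogens from an alcohol to a carbonyl group. In the terms used here, partner A is `CCC[CH2:1][OH:6]`, which bears C1, H1, H6 and O6, and partner B is `C[C:8](=[O:4])CF`, which bears O4 and C8.

The drawing itself settles several things. C1 carries a propyl chain, the oxygen O6 and the hydrogen H1, while O6 carries H6. C8 carries a methyl group, a fluoromethyl group and the carbonyl oxygen O4. H1-C1 and O6-H6 break, and H1-C8 and H6-O4 form. C1-O6 rises to a double bond, and C8-O4 drops to a single bond.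

From these structures the forecaster reasoned that H1 would travel as a hydride equivalent and H6 as a proton. It thought that the two transfers would be coupled through a cyclic arrangement. The forecaster argued that the partners would have to come together in a tight, ordered geometry. An entropic penalty should then come on top of the electronic cost. The forecaster assumed that no metal or acid would be there to polarize the carbonyl. It expected the carbon-hydrogen bond at C1 to break with only modest help from the adjacent oxygen. The fluoromethyl group next to C8 should make that carbon more electrophilic and should trim the barrier somewhat. The propyl chain was thought to give mild stabilization at C1. The forecaster judged that these effects would fix a single estimate of the barrier.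

The forecaster reasoned that turning the alcohol into an aldehyde would cost roughly what turning the ketone into an alcohol would gain. It inferred that a step this close to neutral should have a central transition state with both hydrogens roughly midway. The forecaster reasoned that the forming H1-C8 bond would stay stretched at that point. It expected the breaking O6-H6 bond to be the shorter of the pair, as the lighter proton shift.

Now the calculation. Its transition state has H1-C8 at 1.34 Å at the transition state; the forecast of 1.40 Å for H1-C8 came out 0.06 Å too long, which counts as a hit. The path ends with H1-C8 at 1.11 Å at the product end of the path. H1 starts on C1, with H1-C1 at 1.11 Å at the reactant end of the path, and the transition state has H1-C1 at 1.34 Å at the transition state. H6 starts on O6, with O6-H6 at 0.97 Å at the reactant end of the path. At the transition state the calculation has O6-H6 at 1.19 Å at the transition state; the forecast of 1.15 Å for O6-H6 came out 0.04 Å too short, which counts as a hit. The receiving oxygen holds H6-O4 at 1.20 Å, and the path ends with H6-O4 at 0.98 Å at the product end of the path.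

Lengths give one view of the four bonds, and electron counts give another. Bond orders are Wiberg bond orders in the IAO basis and charges are IAO charges, at B3LYP-D3(BJ)/def2-SVP. The bond order of H1-C8 at the transition state, 0.45, and that of H6-O4, 0.43, are about the same, and the bond order of H1-C1 at the transition state, 0.46, and that of O6-H6, 0.44, are about the same. Beside them, the computed structure has a bond order of 1.29 for C8-O4 at the transition state and a bond order of 1.31 for C1-O6. On average the four forming and breaking bonds stand at 50% of their change in bond order, and the calculation also gives a synchronicity of 0.99 at the transition state. At the transition state, H1-C8, H6-O4, H1-C1 and O6-H6 are about equally far along. As for the place of this structure along the path, the blind forecast that the transition state would be central holds: this is a central transition state.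

Charge moves between the molecules as well. Partner A has given up 0.22 e of charge at the transition state, and partner B has taken up 0.22 e of charge at the transition state. The receiving oxygen carries -0.40 e on O4 at the reactant end of the path and then -0.49 e on O4 at the transition state.

What remains is the height of the climb. Here the level is ωB97M-V/def2-TZVP//B3LYP-D3(BJ)/def2-SVP in the gas phase, energies are told in free energy (low modes after Grimme, 1 M) and a barrier is measured from the separated molecules, save where something else is named. The frontier orbitals of the partners include the HOMO of partner A at -7.2 eV at B3LYP-D3(BJ)/def2-SVP and the LUMO of partner B at -0.8 eV at B3LYP-D3(BJ)/def2-SVP. The gap from the HOMO of partner B to the LUMO of partner A at B3LYP-D3(BJ)/def2-SVP, 8.5 eV, is larger than the gap from the HOMO of partner A to the LUMO of partner B at B3LYP-D3(BJ)/def2-SVP, 6.4 eV. Between the two sides of the step the calculation places a -0.3 kcal/mol reaction energy between the separate, relaxed molecules of the two sides, in free energy (low modes after Grimme, 1 M) at ωB97M-V/def2-TZVP//B3LYP-D3(BJ)/def2-SVP in the gas phase. The electronic climb divides by partner: the 47.1 kcal/mol of electronic energy to distort partner A, the 17.2 kcal/mol of electronic energy to distort partner B and the electronic interaction energy of -44.8 kcal/mol between them add up to the barrier of 19.5 kcal/mol in electronic energy above the separated molecules at B3LYP-D3(BJ)/def2-SVP in the gas phase. The free-energy barrier comes next, level by level. With the saddle point and the minima on both sides kept as optimised at B3LYP-D3(BJ)/def2-SVP, the barrier in free energy (low modes after Grimme, 1 M) above the separated molecules in the gas phase comes to 28.2 kcal/mol at B3LYP-D3(BJ)/def2-SVP, 37.0 kcal/mol at B3LYP/6-31G(d), 35.5 kcal/mol at M06-2X/6-311+G(d,p), 35.4 kcal/mol at M06-2X/def2-TZVP and 36.7 kcal/mol at ωB97M-V/def2-TZVP. The blind forecast of 42.0 kcal/mol for the barrier in free energy (low modes after Grimme, 1 M) above the separated molecules at ωB97M-V/def2-TZVP//B3LYP-D3(BJ)/def2-SVP in the gas phase came out 5.3 kcal/mol too high.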